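`C/[N:8]=[C:1](C)/[CH:3]=[C:5](/[N+](=O)[O-])[CH3:6]`

C6 is a methyl carbon on C5, and C5 also carries the nitro group. C5 is double-bonded to C3, which has one hydrogen and joins C1. C1 has a methyl group of its own and is double-bonded to N8, and N8 bears a methyl group too. I write the whole step down as drawn: `C/[N:8]=[C:1](C)/[CH:3]=[C:5](/[N+](=O)[O-])[CH3:6]>>C[NH:8]/[C:1](C)=[CH:3]\[C:5]([N+](=O)[O-])=[CH2:6]`

H6 starts on C6 and ends on N8. So the H6-N8 bond forms and the H6-C6 bond breaks. C6-C5 rises to a double bond, and C3-C1 rises to a double bond. C5-C3 drops to a single bond, and C1-N8 drops to a single bond. The nitro group stays on C5.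

As drawn, from left to right, this step is a [1,5] sigmatropic shift of hydrogen from a methyl group, cis to the imine carbon and facing the lone pair of nitrogen, to the nitrogen of a 1-azadiene, giving a dienamine.

Now the geometry. The saddle point and the minima on both sides were optimised at B3LYP-D3(BJ)/def2-SVP. Every other level here is a single point on those structures. I keep the structures fixed and change only the level. Three things are open. What does each other level do to the barrier? How high is the barrier at each level? What is the reaction energy at each level?

I fix the convention before I touch a number. Unless something else is named, an energy here is an electronic energy at B3LYP-D3(BJ)/def2-SVP in the gas phase and a barrier is counted from the reactant at its lowest located minimum.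

I step away from the geometry's own level, one level at a time. I begin with the first single point: going from B3LYP-D3(BJ)/def2-SVP to B3LYP/6-31G(d)//B3LYP-D3(BJ)/def2-SVP, in electronic energy in the gas phase, raises the barrier, counted from the reactant at its lowest located minimum, by 4.0 kcal/mol. Same basis set, other functional: going from B3LYP-D3(BJ)/def2-SVP to M06-2X/6-31G(d)//B3LYP-D3(BJ)/def2-SVP, in electronic energy in the gas phase, raises the barrier, counted from the reactant at its lowest located minimum, by 5.1 kcal/mol. I keep that functional and change the basis set: going from B3LYP-D3(BJ)/def2-SVP to M06-2X/def2-TZVP//B3LYP-D3(BJ)/def2-SVP, in electronic energy in the gas phase, raises the barrier, counted from the reactant at its lowest located minimum, by 3.2 kcal/mol. One more functional, on that same basis set: going from B3LYP-D3(BJ)/def2-SVP to PBE0-D3(BJ)/def2-TZVP//B3LYP-D3(BJ)/def2-SVP, in electronic energy in the gas phase, moves the barrier, counted from the reactant at its lowest located minimum, by 0.7 kcal/mol: the two values count as about the same.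

Now I turn to the barriers themselves, and I take the levels in the same order. One set of structures, the saddle point and the minima on both sides as optimised at B3LYP-D3(BJ)/def2-SVP, gives a barrier in electronic energy above the reactant at its lowest located minimum in the gas phase of 23.4 kcal/mol at B3LYP-D3(BJ)/def2-SVP, 27.4 kcal/mol at B3LYP/6-31G(d), 28.5 kcal/mol at M06-2X/6-31G(d), 26.6 kcal/mol at M06-2X/def2-TZVP and 22.7 kcal/mol at PBE0-D3(BJ)/def2-TZVP.

That leaves the two ends of the path. The calculation yields a 0.9 kcal/mol reaction energy at B3LYP-D3(BJ)/def2-SVP in the gas phase, in electronic energy, between the reactant and the product, each at its lowest located minimum. I note next a 5.2 kcal/mol reaction energy at B3LYP/6-31G(d)//B3LYP-D3(BJ)/def2-SVP in the gas phase, in electronic energy, between the reactant and the product, each at its lowest located minimum, and then a 4.2 kcal/mol reaction energy at M06-2X/6-31G(d)//B3LYP-D3(BJ)/def2-SVP in the gas phase, in electronic energy, between the reactant and the product, each at its lowest located minimum. I close the list with a 0.5 kcal/mol reaction energy at M06-2X/def2-TZVP//B3LYP-D3(BJ)/def2-SVP in the gas phase, in electronic energy, between the reactant and the product, each at its lowest located minimum and a 0.6 kcal/mol reaction energy at PBE0-D3(BJ)/def2-TZVP//B3LYP-D3(BJ)/def2-SVP in the gas phase, in electronic energy, between the reactant and the product, each at its lowest located minimum.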